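`C[S:4][O:9][C@@H:6](C=O)[C:7]#[CH:8]`

On C6 sit an aldehyde group, one hydrogen and O9, and C6 also carries the alkyne C8-C7, whose end C8 bears a hydrogen. O9 is bound to S4, and S4 carries a methyl group. The step as drawn is `C[S:4][O:9][C@@H:6](C=O)[C:7]#[CH:8]>>C[S@:4]([CH:8]=[C:7]=[CH:6]C=O)=[O:9]`. The step drawn here, read from left to right, is a [2,3]-sigmatropic rearrangement of a propargylic sulfenate to an allenyl sulfoxide.

Which bonds have to change? C8-S4 forms and C6-O9 breaks. C7-C6 rises to a double bond, O9-S4 gains double-bond character, and the triple bond C8-C7 ends up double, so C6, C7 and C8 make up an allene. S4, O9, C6, C7 and C8 form a ring of five atoms at the transition state, where the aldehyde carbonyl is s-cis to the forming C7-C6 double bond.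

What should this climb cost? The forecaster reasoned that nothing charged forms on the way. It reasoned that the barrier comes mostly from bending the linear alkyne toward sulfur and from losing part of the carbon-oxygen bond before the carbon-sulfur bond is complete. The forecaster thought that the aldehyde would loosen the breaking bond and conjugate with the new double bond at C6. The forecaster expected both effects to bring the barrier down somewhat. It reasoned that the s-cis carbonyl should add a small repulsion.

Should the step release energy? The forecaster judged the trade of a weak oxygen-sulfur bond and a carbon-oxygen bond for a strong sulfur-oxygen bond and a carbon-sulfur bond to be favourable. It expected the allene to carry a penalty that conjugation with the aldehyde would partly repay. The forecaster expected a downhill step.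

How high is the saddle point? The level is ωB97M-V/def2-TZVP//B3LYP-D3(BJ)/def2-SVP in the gas phase, the energies are given in electronic energy and a barrier is counted from the reactant at its lowest located minimum, unless something else is named. The calculation gives a 22.7 kcal/mol barrier in electronic energy above the reactant at its lowest located minimum at ωB97M-V/def2-TZVP//B3LYP-D3(BJ)/def2-SVP in the gas phase. The blind forecast of 18.0 kcal/mol for the barrier in electronic energy above the reactant at its lowest located minimum at ωB97M-V/def2-TZVP//B3LYP-D3(BJ)/def2-SVP in the gas phase proved 4.7 kcal/mol too low.

What do the vibrations add? Zero-point energy is the vibrational energy that a molecule keeps even at absolute zero. With this term the step has a 21.7 kcal/mol barrier in electronic energy with zero-point energy above the reactant at its lowest located minimum at ωB97M-V/def2-TZVP//B3LYP-D3(BJ)/def2-SVP in the gas phase. At B3LYP-D3(BJ)/def2-SVP in the gas phase, electronic energy with zero-point energy in place of electronic energy moves the barrier, counted from the reactant at its lowest located minimum, by 1.0 kcal/mol: the two values count as about the same.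

Enthalpy is the next kind of energy. Here the step shows a 21.3 kcal/mol barrier in enthalpy above the reactant at its lowest located minimum at ωB97M-V/def2-TZVP//B3LYP-D3(BJ)/def2-SVP in the gas phase. At B3LYP-D3(BJ)/def2-SVP in the gas phase, enthalpy in place of electronic energy lowers the barrier, counted from the reactant at its lowest located minimum, by 1.4 kcal/mol.

Free energy follows, first with harmonic modes. This treatment yields a 23.7 kcal/mol barrier in free energy (harmonic, 1 atm) above the reactant at its lowest located minimum at ωB97M-V/def2-TZVP//B3LYP-D3(BJ)/def2-SVP in the gas phase. Its other standard state yields a 23.7 kcal/mol barrier in free energy (harmonic, 1 M) above the reactant at its lowest located minimum at ωB97M-V/def2-TZVP//B3LYP-D3(BJ)/def2-SVP in the gas phase.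

The low modes are the next term to treat. Their treatment brings a 22.7 kcal/mol barrier in free energy (low modes after Grimme, 1 atm) above the reactant at its lowest located minimum at ωB97M-V/def2-TZVP//B3LYP-D3(BJ)/def2-SVP in the gas phase. At B3LYP-D3(BJ)/def2-SVP in the gas phase, free energy (low modes after Grimme, 1 atm) in place of electronic energy moves the barrier, counted from the reactant at its lowest located minimum, by 0.0 kcal/mol: the two values count as about the same. The change of standard state brings a 22.7 kcal/mol barrier in free energy (low modes after Grimme, 1 M) above the reactant at its lowest located minimum at ωB97M-V/def2-TZVP//B3LYP-D3(BJ)/def2-SVP in the gas phase. At B3LYP-D3(BJ)/def2-SVP in the gas phase, free energy (low modes after Grimme, 1 M) in place of electronic energy moves the barrier, counted from the reactant at its lowest located minimum, by 0.0 kcal/mol: the two values count as about the same.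

From where else can the climb be counted? The minimum at the reactant end of the path is a starting point of its own. From there the step has a 20.8 kcal/mol barrier in electronic energy above the minimum at the reactant end of the path at ωB97M-V/def2-TZVP//B3LYP-D3(BJ)/def2-SVP in the gas phase.

Where does the step lead? The path closes with a reaction energy of -8.7 kcal/mol in electronic energy between the minima at the two ends of the path at ωB97M-V/def2-TZVP//B3LYP-D3(BJ)/def2-SVP in the gas phase. The same path shows a reaction energy of -0.9 kcal/mol in electronic energy between the minima at the two ends of the path at B3LYP-D3(BJ)/def2-SVP in the gas phase. The step carries a reaction energy of -8.9 kcal/mol in electronic energy between the reactant and the product, each at its lowest located minimum at ωB97M-V/def2-TZVP//B3LYP-D3(BJ)/def2-SVP in the gas phase. The blind forecast of -18.0 kcal/mol for the reaction energy in electronic energy between the reactant and the product, each at its lowest located minimum at ωB97M-V/def2-TZVP//B3LYP-D3(BJ)/def2-SVP in the gas phase proved 9.1 kcal/mol too low.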